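Which bonds have to be made and broken between the labelled atoms of `Fc1cc(F)cc([C:5]2=[CH:9][C@@H:2]3O[C@H:7]2[CH:8]=[CH:3]3)c1>>Fc1cc(F)cc([C:5]#[CH:9])c1.o1[cH:2][cH:3][cH:8][cH:7]1`?

The step drawn here, read from left to right, is a retro-Diels-Alder loss of an alkyne from a 7-oxanorbornadiene to a furan.

Two bonds break, C2-C9 and C7-C5, and no bond forms between atoms that were unbonded in the reactant. Every other change is a change of order along a bond that is already there.

Look at the reactant, `Fc1cc(F)cc([C:5]2=[CH:9][C@H:2]3[CH:3]=[CH:8][C@@H:7]2O3)c1`, to see where those bonds sit. It is a bridged bicyclic skeleton with two bridgehead carbons, C2 and C7, and each bridgehead bears one hydrogen. Three bridges link C2 and C7. The oxygen alone forms one of them. The second bridge is C3 and C8, joined by a double bond, with C3 bonded to C2 and C8 bonded to C7; each of these two carbons bears a hydrogen. The third bridge is C9 and C5, also joined by a double bond, with C9 bonded to C2 and C5 bonded to C7. C9 bears a hydrogen. C5 bears the aryl ring, a phenyl ring with a fluorine on each of the two carbons meta to the attachment. Apart from the oxygen bridge, the sole substituent other than hydrogen on these six carbons is that aryl ring.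

The step removes the third bridge from the skeleton. C2-C9 breaks at one end of it, and C7-C5 is lost at the other. C5-C9 rises to a triple bond. On the side that remains, C2-C3 rises to a double bond, C8-C7 rises to a double bond, and C3-C8 drops to a single bond.

One neutral molecule gives two. What is new in `[CH:9]#[C:5]c1cc(F)cc(F)c1` is the carbon-carbon triple bond, with the aryl ring on C5 and a hydrogen on C9. What is new in `c1ccoc1` is the flat five-membered ring of the oxygen and four carbons, each bearing one hydrogen.

Both barriers count from the reactant at its lowest located minimum, at B3LYP-D3(BJ)/def2-SVP, with geometries and harmonic frequencies of that level, as an ideal gas at 298.15 K and 1 atm; in this class one molecule passes through the saddle point.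

Added here are the changes in zero-point energy and thermal enthalpy and the entropy term, which is minus the temperature times the change in entropy.

A correction of -4.1 kcal/mol leads from 35.0 kcal/mol in electronic energy to 30.9 kcal/mol in free energy.

The entropy term alone comes to -1.9 kcal/mol: a single molecule keeps its translation and nearly all its rotation on the way to the saddle point.

196 reactions counted for the class: a median correction of -3.8 kcal/mol, four in five between -4.4 kcal/mol and -3.0 kcal/mol; here it lies inside that range.

Among these reactions a correction of -3.8 kcal/mol brought the electronic barrier to the one in free energy, within a margin of 0.8 kcal/mol, in at least four cases in five.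

What the median correction gives here, 31.2 kcal/mol, misses the computed 30.9 kcal/mol by 0.3 kcal/mol: inside the margin.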